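`[CH:7]#[N+:6][NH-:1].C/[N:3]=[CH:4]/CC(F)F`

A single hydrogen sits on C7 and another on N1, the two ends of the three-atom chain in `[CH:7]#[N+:6][NH-:1]`, and the imine `C/[N:3]=[CH:4]/CC(F)F` carries a methyl group on N3 and, on C4, a hydrogen and a methylene group bearing a difluoromethyl group. The product as drawn is `C[N:3]1[CH:7]=[N:6][NH:1][C@H:4]1CC(F)F`. The step drawn here, read from left to right, is a 1,3-dipolar cycloaddition of a nitrile imine to an imine. In the chain, C7 is triply bonded to N6, which bears the formal positive charge, and N1 bears the formal negative charge. In the imine, N3 and C4 share a double bond. Two bonds form: C7-N3 joins the carbon end of the chain to the imine nitrogen, and N1-C4 joins the nitrogen end to the imine carbon. N3-C4 drops to a single bond, and C7-N6 is drawn as a double bond in the product, where N6 and N1 carry no formal charge. N3, C7, N6, N1 and C4 make up a five-membered ring, and C4 is drawn there as a stereocentre with a defined configuration. Barriers are heights above the separated molecules; no structure was relaxed in a solvent model: each such model acts on the gas-phase geometries as they are; the level is B3LYP-D3(BJ)/def2-SVP throughout, and the kind of energy is electronic. This step's barrier is 6.1 kcal/mol in a conductor-like polarizable continuum model of acetonitrile and 4.9 kcal/mol in the SMD (solvation model based on density) continuum model of acetonitrile, and the shift is -1.2 kcal/mol. Taking the 38 counted steps of the class together, the median of the shifts is -0.9 kcal/mol, and -1.5 kcal/mol to -0.3 kcal/mol is the span of eight in ten; this step belongs to those counted and lies within that span. For a further step that belongs to this class, the class's rule gives that step's barrier in the SMD model of acetonitrile as the one in the conductor-like model of acetonitrile less 0.9 kcal/mol, in most cases within 0.6 kcal/mol (so far does the span reach from its median); the margin is as wide as the shift scatters in the class and says nothing of a model's accuracy; more than half of the median shift is margin here (0.6 kcal/mol of 0.9 kcal/mol): the direction carries to a further step, the size much less so. Carried out on this step, the rule gives 6.1 kcal/mol less 0.9 kcal/mol, that is 5.2 kcal/mol; the calculation in the SMD model of acetonitrile gives 4.9 kcal/mol, and that leaves 0.3 kcal/mol, inside the margin; the barrier in the conductor-like model of acetonitrile, left as it is, lies 1.2 kcal/mol from the value computed in the SMD model of acetonitrile.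

How often such an estimate holds was counted on some computed cases of the class; for further cases it may hold less often.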